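Question: in `C1COC([C:4]2=[CH:8][C@H:7]3O[C@@H:3]2[CH:1]=[CH:5]3)O1>>[CH:5]#[CH:1].C1COC([c:4]2[cH:3]o[cH:7][cH:8]2)O1`, which bonds have to be broken, which change their order, what sits at the reacting atoms, and how high is the barrier of the step?

The step drawn here, read from left to right, is a retro-Diels-Alder loss of an alkyne from a 7-oxanorbornadiene to a furan.

Answer: the two bonds to be broken are C3-C1 and C7-C5, no new bond has to be made between atoms that were unbound, and four bonds change their order: C3-C4, C8-C7, C4-C8 and C5-C1. The reactant is a bicycle with C3 and C7 as its bridgeheads, each bearing one hydrogen. Three bridges join them: a single ring oxygen, the pair C4 and C8, drawn with a double bond, and the pair C1 and C5, also drawn with a double bond. The six carbons make a six-membered ring, and the oxygen spans it between C3 and C7, closing two five-membered rings. C1, C5 and C8 each bear one hydrogen. C4 bears the one substituent, a dioxolane ring: a five-membered cyclic acetal with two oxygens and two methylene carbons, attached through its acetal carbon, which carries one hydrogen. This ring takes part in none of the bond changes.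

Breaking C3-C1 and C7-C5 frees C5 and C1 as ethyne: C5-C1 rises to a triple bond, and each of the two carbons bears its one hydrogen. The remaining ring atoms, the oxygen, C3, C4, C8 and C7, make the five-membered furan ring, in which C3-C4 and C8-C7 each rise to a double bond and C4-C8 drops to a single bond. C4 still bears the dioxolane ring.

Geometries from B3LYP-D3(BJ)/def2-SVP; on them electronic energies in the gas phase, barriers from the reactant at its lowest located minimum. The barrier of this step: 36.6 kcal/mol at B3LYP-D3(BJ)/def2-SVP; 41.9 kcal/mol at ωB97M-V/def2-TZVP; the move, +5.3 kcal/mol. Of its class 153 steps are computed alike: for them that move has a median of +5.4 kcal/mol, and eight of ten lie between +3.9 kcal/mol and +7.1 kcal/mol: this step lies inside that span. Add the class's median to a barrier at B3LYP-D3(BJ)/def2-SVP: in eight of ten or more of these steps the sum lay within 1.7 kcal/mol of the barrier at ωB97M-V/def2-TZVP; on a next step of the class allow for as much. Tried on this step: 42.0 kcal/mol expected, 41.9 kcal/mol found at ωB97M-V/def2-TZVP: off by 0.1 kcal/mol, inside the allowance.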